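`CC(=O)/[CH:6]=[N+:3](/C)[O-:5].CS(=O)(=O)[C:7](C)=[CH2:9]`

Question: for this step, what barrier and what reaction energy does each of five levels of theory give, and by how much does each barrier differ from the barrier at the level of the geometry?

Answer: start with the groups on the reacting atoms. In the nitrone, C6 carries a hydrogen and an acetyl group and is double-bonded to N3. N3 carries a methyl group and O5, with the positive formal charge on N3 and the negative one on O5. In the alkene, C7 carries a methyl group and the methylsulfonyl group, and C9 is a methylene end. The step as drawn is `CC(=O)/[CH:6]=[N+:3](/C)[O-:5].CS(=O)(=O)[C:7](C)=[CH2:9]>>CC(=O)[C@@H:6]1[N:3](C)[O:5][C@:7](C)(S(C)(=O)=O)[CH2:9]1`.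

As drawn, from left to right, this step is a 1,3-dipolar cycloaddition of a nitrone to an alkene.

Reading the two sides, C6-C9 and O5-C7 are the new bonds, and a five-membered ring closes through C6, N3, O5, C7 and C9. C6-N3 drops to a single bond, and so does C9-C7.

The saddle point and the minima on both sides were optimised at B3LYP-D3(BJ)/def2-SVP, in the gas phase. At the saddle point the reacting atoms form a ring of five atoms. The shape is exo, with the methylsulfonyl group as the reference group on the alkene, and s-trans at the carbonyl group on C6. Every other level is a single point on these geometries. How high is the barrier at the geometry's own level? What do the other levels give for this same saddle point? And how far does each stand from the geometry's own level?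

Unless something else is named, barriers are counted from the separated molecules and given in electronic energy, in the gas phase, at B3LYP-D3(BJ)/def2-SVP. For the geometry's own level, the calculation gives a 3.5 kcal/mol barrier at B3LYP-D3(BJ)/def2-SVP in the gas phase, in electronic energy, above the separated molecules. The single points come next, starting with two levels that share a functional, one basis set after the other. The first of these yields a 6.5 kcal/mol barrier at M06-2X/6-31G(d)//B3LYP-D3(BJ)/def2-SVP in the gas phase, in electronic energy, above the separated molecules. The second yields an 8.1 kcal/mol barrier at M06-2X/6-311+G(d,p)//B3LYP-D3(BJ)/def2-SVP in the gas phase, in electronic energy, above the separated molecules. Another functional enters with a 9.6 kcal/mol barrier at PBE0-D3(BJ)/def2-TZVP//B3LYP-D3(BJ)/def2-SVP in the gas phase, in electronic energy, above the separated molecules. The remaining single point comes to a 13.7 kcal/mol barrier at ωB97X-D/def2-TZVP//B3LYP-D3(BJ)/def2-SVP in the gas phase, in electronic energy, above the separated molecules.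

Now the reaction energies, in the same order of levels. The geometry's own level has a -33.2 kcal/mol reaction energy at B3LYP-D3(BJ)/def2-SVP in the gas phase, in electronic energy, between the separate, relaxed molecules of the two sides. The first single point has a -41.7 kcal/mol reaction energy at M06-2X/6-31G(d)//B3LYP-D3(BJ)/def2-SVP in the gas phase, in electronic energy, between the separate, relaxed molecules of the two sides. The second has a -38.0 kcal/mol reaction energy at M06-2X/6-311+G(d,p)//B3LYP-D3(BJ)/def2-SVP in the gas phase, in electronic energy, between the separate, relaxed molecules of the two sides. The third has a -31.7 kcal/mol reaction energy at PBE0-D3(BJ)/def2-TZVP//B3LYP-D3(BJ)/def2-SVP in the gas phase, in electronic energy, between the separate, relaxed molecules of the two sides. The fourth has a -30.8 kcal/mol reaction energy at ωB97X-D/def2-TZVP//B3LYP-D3(BJ)/def2-SVP in the gas phase, in electronic energy, between the separate, relaxed molecules of the two sides.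

That leaves the differences between the barriers, taken level by level in the same order. With B3LYP-D3(BJ)/def2-SVP as the reference, M06-2X/6-31G(d)//B3LYP-D3(BJ)/def2-SVP gives a barrier, counted from the separated molecules, that is 3.0 kcal/mol higher, in electronic energy in the gas phase. Next, with B3LYP-D3(BJ)/def2-SVP as the reference, M06-2X/6-311+G(d,p)//B3LYP-D3(BJ)/def2-SVP gives a barrier, counted from the separated molecules, that is 4.6 kcal/mol higher, in electronic energy in the gas phase. For the third single point, with B3LYP-D3(BJ)/def2-SVP as the reference, PBE0-D3(BJ)/def2-TZVP//B3LYP-D3(BJ)/def2-SVP gives a barrier, counted from the separated molecules, that is 6.1 kcal/mol higher, in electronic energy in the gas phase. Finally, with B3LYP-D3(BJ)/def2-SVP as the reference, ωB97X-D/def2-TZVP//B3LYP-D3(BJ)/def2-SVP gives a barrier, counted from the separated molecules, that is 10.2 kcal/mol higher, in electronic energy in the gas phase.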